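`C[N+:9]([CH-:6][C:7](Cl)=[CH2:1])=[CH2:2]`

A chlorine sits on C7 and a methyl group on N9 in the reaction as drawn: `C[N+:9]([CH-:6][C:7](Cl)=[CH2:1])=[CH2:2]>>C[N:9]1[CH:6]=[C:7](Cl)[CH2:1][CH2:2]1`. As drawn, from left to right, this step is a 1,5-electrocyclisation of a C-vinyl azomethine ylide. The left side is an open chain with formal charges. N9 carries the plus charge, the methyl group and a double bond to the methylene end C2. C6, bonded to N9, carries one hydrogen and the minus charge. C6 is joined by a single bond to C7, and C7 by a double bond to the second methylene end, C1. The right side is a neutral five-membered ring with one nitrogen and four carbons. Its atoms run N9, C6, C7, C1, C2, and N9 there has three single bonds, one of them to the methyl group. The new bond is C2-C1, between the two methylene ends, and nothing breaks outright. C7-C1 drops to a single bond, N9-C2 drops to a single bond, and C6-C7 rises to a double bond. By reaction energy is meant the difference between the reactant and the product, each at its lowest located minimum; the energies are electronic, in the gas phase; both levels are run on one set of geometries, from B3LYP-D3(BJ)/def2-SVP. For this step the calculation gives a reaction energy of -36.3 kcal/mol at B3LYP-D3(BJ)/def2-SVP and of -33.5 kcal/mol at B3LYP-D3(BJ)/def2-TZVP: the reaction energy shifts by +2.8 kcal/mol. Over 124 counted steps of this class, the shift has a median of +2.9 kcal/mol, eight of ten from +2.3 kcal/mol to +3.9 kcal/mol; this step, one of those counted, lies inside that span. For a further step in this class, the class's rule gives its reaction energy at B3LYP-D3(BJ)/def2-TZVP as the one at B3LYP-D3(BJ)/def2-SVP plus 2.9 kcal/mol, with a margin of 1.0 kcal/mol, as far as that span reaches from the median; it is the shift's spread that the margin measures: how near either level comes to the true value is another matter. This step by the rule: -36.3 kcal/mol plus 2.9 kcal/mol comes to -33.4 kcal/mol; at B3LYP-D3(BJ)/def2-TZVP the calculation gives -33.5 kcal/mol, 0.1 kcal/mol away, inside the margin.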